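Which bonds change at the reacting atoms in `F[C:6]F.CCO[C:3]1=[CH:4]C(=O)CCC1>>CCO[C@:3]12CCCC(=O)[C@H:4]1[C:6]2(F)F`, and what sits on those atoms?

The step drawn here, read from left to right, is an addition of a singlet carbene to an alkene (cyclopropanation).

Start with the groups as drawn. C6 is the carbene carbon of difluorocarbene, and two fluorine atoms are its only substituents. The alkene partner is a cyclohexenone with an ethoxy group on the ring. C3 carries that ethoxy group through its oxygen and is also bonded to a ring methylene. C4 carries one hydrogen and is bonded to the carbonyl carbon of the ring ketone. The double bond of this molecule lies between C3 and C4.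

The product side shows one molecule, a bicyclic ketone in which a three-membered ring of C3, C4 and C6 shares the C3-C4 edge with a six-membered ring. Two bonds are new, C6-C3 and C6-C4. No bond is gone, and C3-C4 drops to a single bond. C6 has four bonds in the product: two to fluorine, one to C3 and one to C4. C3 bears the ethoxy oxygen, and C4 bears its hydrogen, with the configuration drawn as defined at both atoms.

Both levels are run on one set of geometries, from B3LYP-D3(BJ)/def2-SVP; reaction energies are differences between the separate, relaxed molecules of the two sides; all energies are electronic energies in the gas phase.

This step's reaction energy reads -38.8 kcal/mol at B3LYP-D3(BJ)/def2-SVP and -34.2 kcal/mol at ωB97M-V/def2-TZVP; that is a shift of +4.6 kcal/mol.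

Among the 153 steps counted for this class, shifts run from +3.3 kcal/mol to +5.7 kcal/mol in eight cases of ten, with a median of +5.1 kcal/mol; this step, one of those counted, lies inside that span.

As to a further step of the class, the reaction energy at ωB97M-V/def2-TZVP is estimated as the one at B3LYP-D3(BJ)/def2-SVP plus 5.1 kcal/mol, allowing 1.8 kcal/mol, that span's farthest reach from its median; that margin is on the change of level alone.

On this step: -38.8 kcal/mol plus 5.1 kcal/mol gives -33.7 kcal/mol; the calculation at ωB97M-V/def2-TZVP has -34.2 kcal/mol; the difference, 0.5 kcal/mol, is inside the margin; taken over unchanged, the value at B3LYP-D3(BJ)/def2-SVP would lie 4.6 kcal/mol from the one at ωB97M-V/def2-TZVP.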